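The reaction of the 3-furyl member, as drawn, is `COC(=O)[N:1]=[N+:8]=[N-:7].c1cc(C[C:4]#[CH:5])co1>>COC(=O)[n:1]1[n:8][n:7][c:4](Cc2ccoc2)[cH:5]1`. The azide `COC(=O)[N:1]=[N+:8]=[N-:7]` carries a methoxycarbonyl group on N1, and the alkyne `[CH:5]#[C:4]Cc1ccoc1` ends in C5, which bears a hydrogen, joined to C4, which bears a methylene group. Two bonds form, N1-C5 and N7-C4, and the azide and the triple bond end up joined in one ring. The other member keeps the same azide and takes the alkyne `[CH:5]#[C:4]COC(F)(F)F`. The one change is the group on that methylene: a 3-furyl ring in one member, a trifluoromethoxy group in the other. Neither group stands on an atom that gains a bond, and the methylene lies between the group and C4.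

The forecaster reasoned that the carbonyl group would make the azide an electron-poor dipole. Such a dipole should prefer an electron-rich alkyne. The forecaster argued that the trifluoromethoxy group would pull density out of the triple bond through the methylene. It reasoned that the 3-furyl ring would leave the alkyne slightly richer. The forecaster concluded that the 3-furyl member should have the lower barrier. It expected the methylene to damp the influence of either group, and it expected a gap in favour of the 3-furyl member.

Read every energy as electronic energy at ωB97M-V/def2-TZVP on geometries from B3LYP-D3(BJ)/def2-SVP in the gas phase unless the sentence names something else, and every barrier as measured from the separated molecules. The blind forecast that the 3-furyl member would have the lower barrier does not hold: the barrier in electronic energy above the separated molecules at ωB97M-V/def2-TZVP//B3LYP-D3(BJ)/def2-SVP in the gas phase for the trifluoromethoxy member, 19.0 kcal/mol, is lower than that for the 3-furyl member, 20.1 kcal/mol. On the size of the effect, the blind forecast of 1.0 kcal/mol for the gap by which the 3-furyl member would lie below the other, both barriers taken in electronic energy above the separated molecules at ωB97M-V/def2-TZVP//B3LYP-D3(BJ)/def2-SVP in the gas phase, came out 2.1 kcal/mol too large. In the calculation, the barrier in electronic energy above the separated molecules at ωB97M-V/def2-TZVP//B3LYP-D3(BJ)/def2-SVP in the gas phase of the 3-furyl member lies 1.1 kcal/mol above that of the trifluoromethoxy member.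

How far have the new bonds come at each transition state? The charges are IAO charges and the bond orders are of Wiberg's kind, in the IAO basis, at B3LYP-D3(BJ)/def2-SVP. The changed group hangs from the methylene on C4. The bond to ask about next is N7-C4, and beside it stands N1-C5. For this pair of new bonds, N7-C4 and N1-C5 are about equally far along at the transition state of the 3-furyl member, and at the transition state of the trifluoromethoxy member, N1-C5 and N7-C4 are about equally far along. As to the position on the path, the transition state is early in both members. The two members are about the same in the share of its change in bond order that N1-C5 has made, the share of its change in bond order that N7-C4 has made, the charge on N1 and the charge on N7, all at the transition state.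

The two alkyne carbons remain to be compared. At C4, the carbon that bears the methylene, the charge on C4 at the transition state of the trifluoromethoxy member, -0.06 e, is more negative than that at the transition state of the 3-furyl member, -0.03 e. At the terminal carbon, the charge on C5 at the transition state of the trifluoromethoxy member, -0.14 e, is more positive than that at the transition state of the 3-furyl member, -0.17 e.

The end of the path comes next, with the ring closed in both members, and there the reaction energy in electronic energy between the separate, relaxed molecules of the two sides at ωB97M-V/def2-TZVP//B3LYP-D3(BJ)/def2-SVP in the gas phase for the trifluoromethoxy member, -69.1 kcal/mol, and that for the 3-furyl member, -68.5 kcal/mol, are about the same. For a second reading of the two barriers, the barrier in electronic energy above the separated molecules at B3LYP-D3(BJ)/def2-SVP in the gas phase for the trifluoromethoxy member, 12.2 kcal/mol, is lower than that for the 3-furyl member, 13.3 kcal/mol.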